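`CC(C)[C@@H:5]1[CH:8]=[CH:6][C:4]1=O>>CC(C)/[CH:5]=[CH:8]\[CH:6]=[C:4]=O`

`C[Si](C)(C)O[C@@H:5]1[CH:8]=[CH:6][C:4]1=O>>C[Si](C)(C)O/[CH:5]=[CH:8]\[CH:6]=[C:4]=O`

The two reactions shown share their class: either one, taken from left to right as drawn, is an electrocyclic ring opening of a cyclobutenone to a vinylketene.

One group separates the two structures: the isopropyl member has an isopropyl group on C5, and the trimethylsiloxy member has a trimethylsiloxy group there, joined to C5 through its oxygen. On the left-hand side of each reaction stands a four-membered ring holding a ketone and an alkene. The ring atoms are C4, which carries the carbonyl oxygen; C5, which carries the varied group and one hydrogen; and C6 and C8, joined by the ring's double bond. On the right-hand side of each reaction stands an open chain, with the carbonyl oxygen at one end and the varied group at the other. In both reactions C4-C5 breaks, and that opens the ring. C8-C5 rises to a double bond. C4-C6 rises to a double bond, so C4 now has two double bonds, one to C6 and one to oxygen. C6-C8 drops to a single bond. C5 is a stereocentre on the left-hand side and an alkene carbon on the right-hand side. On both sides the varied group sits directly on C5, an atom whose bonds change: at the ring bond that breaks on the left-hand side, and on one end of the new double bond on the right-hand side.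

A reaction energy is, for both members, the difference between the reactant and the product, each at its lowest located minimum, left-hand side subtracted from right-hand side; the four reaction energies are electronic energies, computed for the gas phase; at neither level is a structure relaxed again: reactants and products stand as optimised at B3LYP-D3(BJ)/def2-SVP; two reaction energies within 1.0 kcal/mol of each other are too close to call; otherwise the more negative one is named as the lower.

At B3LYP-D3(BJ)/def2-SVP the reaction energy of the isopropyl member is -5.1 kcal/mol and that of the trimethylsiloxy member -10.7 kcal/mol: the trimethylsiloxy member is lower in reaction energy by 5.6 kcal/mol.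

At ωB97M-V/def2-TZVP, -2.4 kcal/mol is computed as the reaction energy of the isopropyl member, -7.2 kcal/mol as that of the trimethylsiloxy member: a difference of 4.8 kcal/mol, and the trimethylsiloxy member lies lower.

Run the trimethylsiloxy member's reaction forwards and the isopropyl member's backwards, on paper: the energy of that exchange is the trimethylsiloxy member's reaction energy less the isopropyl member's.

The isopropyl member's reaction energy shifts by +2.7 kcal/mol between B3LYP-D3(BJ)/def2-SVP and ωB97M-V/def2-TZVP; the trimethylsiloxy member's shifts by +3.5 kcal/mol; with its sign, the difference is -5.6 kcal/mol before and -4.8 kcal/mol after the change, 0.8 kcal/mol apart.

For this class the count runs over 350 pairs, which draw on 307 reactions: one reaction energy shifts by 2.2 kcal/mol and a pair's difference by 0.8 kcal/mol (median sizes); in eight pairs out of ten the difference changes by 1.4 kcal/mol at most; of 259 pairs with a lower member at B3LYP-D3(BJ)/def2-SVP, that member is still the lower at ωB97M-V/def2-TZVP in 214, the other one in none, and the call is too close in 45; this pair is part of that count.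

Looking ahead to the next pair of this class, take the difference as it stands at B3LYP-D3(BJ)/def2-SVP and use that value at ωB97M-V/def2-TZVP: eight pairs out of ten stay within 1.4 kcal/mol; the ranking is kept in 214 of 259 ranked pairs; the 0.8 kcal/mol of a difference compares with 2.2 kcal/mol for a reaction energy on its own: at least double; the 1.4 kcal/mol reflects how the differences scatter, not how accurate either level is.

Held against that rule, this pair's difference changes by 0.8 kcal/mol, within the rule's 1.4 kcal/mol; the trimethylsiloxy member stays the lower member, at B3LYP-D3(BJ)/def2-SVP and at ωB97M-V/def2-TZVP.

How often such an estimate holds was counted on some computed cases of the class; for further cases it may hold less often.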